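How does this alcohol pass two hydrogens to this ketone, and how high is the climb?

Let us begin with what is drawn: `CCC[CH2:4][OH:3].C[C:9](c1ccoc1)=[O:6]>>CCC[CH:4]=[O:3].C[C@H:9](c1ccoc1)[OH:6]`. On the alcohol, C4 carries a propyl group, the oxygen O3 and the hydrogen H4, and H3 sits on O3. On the ketone, C9 carries a methyl group and a furan ring, and it is double-bonded to O6. The two hydrogens that travel are H4 and H3. Reading across the arrow, H4-C4 and O3-H3 break, while H4-C9 and H3-O6 form. C9-O6 drops to a single bond and C4-O3 rises to a double bond. As drawn, from left to right, this step is an uncatalysed transfer of two hydrogens from an alcohol to a carbonyl group.

Before any number, here is how a forecaster reasoned from the structures alone. The forecaster reasoned that both hydrogens would move through one cyclic arrangement. It concluded that the path should have a single transition state and no intermediate. The forecaster thought that no metal or acid would be there to organise the two partners. It expected C9 to be a poor acceptor because the furan oxygen would donate electron density into the carbonyl. The forecaster reasoned that both points should push the barrier up. It expected H4-C4 to change before H4-C9 because C4 could lean on the carbonyl forming at O3. The forecaster assumed a modest overall energy change, which should place the transition state in the central part of the path.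

Now to the calculation. The level is B3LYP-D3(BJ)/def2-SVP in the gas phase, the energies are given in electronic energy and a barrier is counted from the complex of the two partners, unless something else is named. The bond orders are of Wiberg's kind, in the IAO basis and the charges are IAO charges.

In how many stages does the path run? The blind forecast that the path would run in one stage holds: the path has a single stage.

Watch H4 and H3 at a point on the climb: at 24% of the stretch of the path in which the bonds change, the electronic energy at B3LYP-D3(BJ)/def2-SVP in the gas phase is 23.0 kcal/mol above the complex of the two partners, with H4-C9 at 1.69 Å (bond order 0.11), H3-O6 at 1.46 Å (0.17), H4-C4 at 1.12 Å (0.82), O3-H3 at 0.99 Å (0.70).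

Where does the transition state lie? The transition state comes at 46% of the stretch of the path in which the bonds change. The blind forecast that the transition state would be central holds: judged by how far the bond changes have come at the transition state, 52% on average (under 40% early, over 60% late), the transition state is central; the per cent of the stretch says where it lies on the way, which is another measure.

How high does it stand? In the calculation, one answer is a 39.4 kcal/mol barrier at ωB97M-V/def2-TZVP//B3LYP-D3(BJ)/def2-SVP in the gas phase, in electronic energy, above the complex of the two partners. The path itself carries a 36.5 kcal/mol barrier at B3LYP-D3(BJ)/def2-SVP in the gas phase, in electronic energy, above the complex of the two partners. The blind forecast of 38.0 kcal/mol for the barrier in electronic energy above the complex of the two partners at B3LYP-D3(BJ)/def2-SVP in the gas phase lies 1.5 kcal/mol over the calculated value and counts as a hit.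

Do the bonds change together or one after the other? Along the path H3-O6 and H4-C9 change together. As for the two bonds to H4, the blind forecast that H4-C4 would change before H4-C9 along the path stays open: the calculation does not settle it.

Beyond the transition state, turn to H4 and H3 again: at 75% of the stretch of the path in which the bonds change, the electronic energy at B3LYP-D3(BJ)/def2-SVP in the gas phase is 26.0 kcal/mol above the complex of the two partners, with H4-C9 at 1.12 Å (bond order 0.80), H3-O6 at 0.99 Å (0.73), H4-C4 at 1.67 Å (0.12), O3-H3 at 1.55 Å (0.14).

At 75% of that stretch the path is not yet at its end: the energy there lies 17.9 kcal/mol above the minimum at the product end of the path.

The calculation gives a reaction energy of 8.1 kcal/mol at B3LYP-D3(BJ)/def2-SVP in the gas phase, in electronic energy, between the minima at the two ends of the path.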